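Let us put the two reactants side by side and read what is drawn. The methyl member is `C[C:6](/[C:4](N)=[N:2]/N)=[CH:9]\N`, the amino member is `N/[N:2]=[C:4](N)/[C:6](N)=[CH:9]/N`. In both we have a chain of four atoms, N2, C4, C6 and C9. N2 carries an amino group, C4 carries an amino group, and C9 carries an amino group and a hydrogen. The one position that varies is C6, an inner atom of the chain and the direct neighbour of C9. C6 itself takes on no new partner; it sits next to an atom that does.

What has to happen is the same on both drawings. C9-N2 forms, and a ring of four atoms closes. C6-C9 drops to a single bond, C4-C6 rises to a double bond, and C4-N2 drops to a single bond. For the methyl member the whole step is `C[C:6](/[C:4](N)=[N:2]/N)=[CH:9]\N>>C[C:6]1=[C:4](N)[N:2](N)[CH:9]1N`.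

From the structures alone, the forecaster reasoned that C9 reaches toward N2 as the nucleophilic end of the chain, a mistaken premise: C9, which carries an amino group and lies β to the C=N bond, is the electrophilic end, most clearly in the methyl member. On that premise, it reasoned that an amino group on C6 would push electron density onto the adjacent C9 and would also steady positive character on C6 as the new double bond is built. A methyl group was thought to offer only weak help of that kind. The forecaster judged that any blunting of N2 through C4 would be a secondary matter. The amino member was therefore expected to cross its barrier with less effort, by a clear margin.

Now we need energies, and one convention for them: unless something else is named, an energy here is an electronic energy at ωB97M-V/def2-TZVP on geometries from B3LYP-D3(BJ)/def2-SVP in the gas phase, and a barrier is counted from the minimum at the reactant end of the path. On the two barriers, the blind forecast that the amino member would have the lower barrier does not hold: the barrier in electronic energy above the minimum at the reactant end of the path at ωB97M-V/def2-TZVP//B3LYP-D3(BJ)/def2-SVP in the gas phase for the amino member, 38.3 kcal/mol, is higher than that for the methyl member, 34.4 kcal/mol. From one member to the other, the calculation gives that the barrier in electronic energy above the minimum at the reactant end of the path at ωB97M-V/def2-TZVP//B3LYP-D3(BJ)/def2-SVP in the gas phase of the amino member lies 3.9 kcal/mol above that of the methyl member. On the size of that gap, the blind forecast of 3.0 kcal/mol for the gap by which the amino member would lie below the other, both barriers taken in electronic energy above the minimum at the reactant end of the path at ωB97M-V/def2-TZVP//B3LYP-D3(BJ)/def2-SVP in the gas phase, came out 6.9 kcal/mol too large.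

Next we look at each transition state. C9-N2 is the bond we ask about. A word on the yardstick: the bond orders are of Wiberg's kind, in the IAO basis, at B3LYP-D3(BJ)/def2-SVP. By the calculation, the share of its change in bond order that C9-N2 has made at the transition state of the methyl member, 53%, and that at the transition state of the amino member, 55%, are about the same. As for the place on the path, the transition state is central in both members.

What remains is where the step ends, and here the calculation gives that the reaction energy in electronic energy between the minima at the two ends of the path at ωB97M-V/def2-TZVP//B3LYP-D3(BJ)/def2-SVP in the gas phase for the methyl member, 20.9 kcal/mol, is lower than that for the amino member, 24.8 kcal/mol.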